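Look at the board with me: `F[C:1]1=[C:3](Br)[O:5][C:10](=[O:7])[C:2]1=[O:8]>>[O+:7]#[C-:10].F[C:1]([C:3](Br)=[O:5])=[C:2]=[O:8]`.

The forecaster reasoned at once that C10-C2 would be the weak link of this ring, with two adjacent carbonyl carbons repelling each other through their dipoles. Before we follow that thought, what exactly are you looking at? The ring on the left has five atoms: C1 with the fluorine, C3 with the bromine, then O5, C10 and C2. C10 and C2 each bear a carbonyl oxygen, O7 and O8, and C1 and C3 share a double bond. On the right, C10 has gone off with O7, and an open chain remains, running from O8 through C2 and C1 to C3, which carries the bromine and O5. So two ring bonds must break, O5-C10 and C10-C2. In the open chain, C1-C3 drops to a single bond, while C2-C1 and O5-C3 each rise to a double bond, and in the departing fragment C10-O7 rises to a triple bond.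

The step drawn here, read from left to right, is a loss of carbon monoxide from a furan-2,3-dione to an alpha-oxoketene.

How hard should that be? The forecaster reasoned that a stable heterocyclic dione would need vigorous heating to lose this fragment, and it inferred its barrier from that. And how would the two breaking bonds share the work? It expected C10-C2 to stretch most. Lone-pair donation from oxygen should give O5-C10 partial double-bond character, and the forecaster argued that this ester-type bond would resist cleavage and stay much less extended. It guessed a definite length for each of the two bonds at the saddle point, with C10-C2 the longer. The forecaster pictured a stretched C10-C2, a less extended O5-C10 and a partly formed ketene, and it concluded that the transition state should stand in the middle of the path.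

Now you can open the calculation. Its saddle point carries a single imaginary frequency of 237i cm-1. What does that motion consist of? C10-C2 makes up 84% of the stretching of the two breaking bonds in the imaginary mode.

Start with the carbon-carbon bond. The optimised reactant has C10-C2 measuring 1.56 Å at the reactant end of the path, and the saddle point has C10-C2 measuring 2.01 Å at the transition state. The forecast of 2.05 Å for C10-C2 is 0.04 Å longer than the calculated value and counts as a hit.

Turn to the carbon-oxygen bond of the ring. Here the structures give O5-C10 measuring 1.41 Å at the reactant end of the path and then O5-C10 measuring 2.25 Å at the transition state. The forecast of 1.72 Å for O5-C10 is 0.53 Å shorter than the calculated value.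

Lengths are one measure, and bond orders are another. A word on how they are counted: the bond orders are of Wiberg's kind, in the IAO basis and the charges are IAO charges, at B3LYP-D3(BJ)/def2-SVP. The bond order of C10-C2 at the transition state, 0.40, is larger than that of O5-C10, 0.14. How far has each of the two come, then? O5-C10 has covered 86% of the way to its product bond order at the transition state, and C10-C2 has covered 54% of the way to its product bond order. On average the two breaking bonds stand at 70% of their change in bond order. The blind forecast that the transition state would be central does not hold: the transition state is late.

What about the rest of the molecule at that point? Around the opening chain you can read a bond order of 1.70 for O5-C3 at the transition state, a bond order of 1.38 for C2-C1 and a bond order of 1.18 for C1-C3. On the departing fragment there is a bond order of 2.46 for C10-O7. Keep your eye on C10 as well: the reactant has C10 with a charge of 0.47 e at the reactant end of the path, and the saddle point has C10 with a charge of 0.31 e at the transition state. Is there anything on the way between the two ends? The path has a single stage.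

That leaves the energies, and you need the terms of the count. Here the level is ωB97M-V/def2-TZVP//B3LYP-D3(BJ)/def2-SVP in the gas phase, the energies are given in free energy (harmonic, 1 M) and a barrier is counted from the reactant at its lowest located minimum, unless something else is named. For the step as a whole, the calculation arrives at a reaction energy of -2.8 kcal/mol in free energy (harmonic, 1 M) between the separate, relaxed molecules of the two sides at ωB97M-V/def2-TZVP//B3LYP-D3(BJ)/def2-SVP in the gas phase. And how high is the climb to the saddle point? Keeping the structures of the saddle point and of the minima on both sides as B3LYP-D3(BJ)/def2-SVP gave them, the barrier in free energy (harmonic, 1 M) above the reactant at its lowest located minimum in the gas phase is 17.5 kcal/mol at B3LYP-D3(BJ)/def2-SVP, 13.9 kcal/mol at B3LYP-D3(BJ)/def2-TZVP, 18.9 kcal/mol at M06-2X/def2-TZVP, 19.9 kcal/mol at ωB97X-D/def2-TZVP and 18.1 kcal/mol at ωB97M-V/def2-TZVP. The blind forecast of 33.0 kcal/mol for the barrier in free energy (harmonic, 1 M) above the reactant at its lowest located minimum at ωB97M-V/def2-TZVP//B3LYP-D3(BJ)/def2-SVP in the gas phase lies 14.9 kcal/mol over the calculated value.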